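Take the drawn molecule, `CC(C)[CH2:2][C:5](=O)[N:9]=[N+:6]=[N-:1]`, and ask what sits on each reacting atom. C5 is a carbonyl carbon carrying three partners: its oxygen, the methylene carbon C2, and N9, the inner nitrogen of the azide group. C2 bears an isopropyl group, which reappears unchanged in the product. Beyond N9 stand N6, with a formal positive charge, and N1, with a formal negative charge. The products, `CC(C)[CH2:2][N:9]=[C:5]=O` and `[N:6]#[N:1]`, say what has to happen. C2-C5 breaks. N9-N6 breaks. C2-N9 is the new bond, so the carbon chain moves from C5 to N9. C5-N9 rises to a double bond, N6-N1 rises to a triple bond, and N6 and N1 leave as a molecule of their own.

None of this says what the step costs, and a single figure invites suspicion. How high is the saddle point? Counted from where? Does the figure survive a change of method? Does a surrounding solvent move it? Each question needs its own answer before the figure means anything.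

The convention comes before any figure: the level is ωB97M-V/def2-TZVP//B3LYP-D3(BJ)/def2-SVP in the gas phase and the energies are given in electronic energy, unless something else is named; a barrier is counted from the reactant at its lowest located minimum. The step then has a barrier of 26.9 kcal/mol in electronic energy above the reactant at its lowest located minimum at ωB97M-V/def2-TZVP//B3LYP-D3(BJ)/def2-SVP in the gas phase.

What, though, is the zero? One molecule enters the step, so the count begins on that molecule, and there are no partners to separate. The path traced from the saddle point ends at a minimum of its own on the reactant side, and that end is a second possible starting point. From there the calculation finds a barrier of 26.9 kcal/mol in electronic energy above the minimum at the reactant end of the path at ωB97M-V/def2-TZVP//B3LYP-D3(BJ)/def2-SVP in the gas phase.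

Next comes the method. Hold the geometries still and replace the energy evaluation alone: what happens to the figure? Keeping the structures of the saddle point and of the minima on both sides as B3LYP-D3(BJ)/def2-SVP gave them, the barrier in electronic energy above the reactant at its lowest located minimum in the gas phase is 35.5 kcal/mol at B3LYP-D3(BJ)/def2-SVP, 29.6 kcal/mol at B3LYP-D3(BJ)/def2-TZVP, 32.1 kcal/mol at M06-2X/6-31G(d), 38.1 kcal/mol at ωB97X-D/def2-SVP and 26.9 kcal/mol at ωB97M-V/def2-TZVP.

Each alternative can also be held against the level that produced the geometries. Set against B3LYP-D3(BJ)/def2-SVP, B3LYP-D3(BJ)/def2-TZVP//B3LYP-D3(BJ)/def2-SVP lowers the barrier, counted from the reactant at its lowest located minimum, by 5.8 kcal/mol, both in electronic energy in the gas phase. Likewise, set against B3LYP-D3(BJ)/def2-SVP, M06-2X/6-31G(d)//B3LYP-D3(BJ)/def2-SVP lowers the barrier, counted from the reactant at its lowest located minimum, by 3.4 kcal/mol, both in electronic energy in the gas phase. The third comparison runs the other way: set against B3LYP-D3(BJ)/def2-SVP, ωB97X-D/def2-SVP//B3LYP-D3(BJ)/def2-SVP raises the barrier, counted from the reactant at its lowest located minimum, by 2.6 kcal/mol, both in electronic energy in the gas phase.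

Last come the surroundings. What does a continuum around the molecule do to the count? Going from the gas phase to a conductor-like polarizable continuum model of acetonitrile at B3LYP-D3(BJ)/def2-SVP, in electronic energy, lowers the barrier, counted from the reactant at its lowest located minimum, by 1.4 kcal/mol. With the second model of that solvent, going from the gas phase to the SMD (solvation model based on density) continuum model of acetonitrile at B3LYP-D3(BJ)/def2-SVP, in electronic energy, moves the barrier, counted from the reactant at its lowest located minimum, by 0.8 kcal/mol, which counts as about the same. Turning to the other solvent, going from the gas phase to a conductor-like polarizable continuum model of toluene at B3LYP-D3(BJ)/def2-SVP, in electronic energy, moves the barrier, counted from the reactant at its lowest located minimum, by 0.8 kcal/mol, which counts as about the same. Finally, going from the gas phase to the SMD (solvation model based on density) continuum model of toluene at B3LYP-D3(BJ)/def2-SVP, in electronic energy, moves the barrier, counted from the reactant at its lowest located minimum, by 0.4 kcal/mol, which counts as about the same.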